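Begin with what the forecaster could see: the structures, the bonds that change, the level and the medium. What stayed hidden? Every number of the calculation. Here is the reaction as drawn: `F[C:4]([CH:7]=[CH2:6])=[CH2:1].Fc1ccc(C[CH:5]=[O:2])cc1>>Fc1ccc(C[C@@H:5]2[CH2:1][C:4](F)=[CH:7][CH2:6][O:2]2)cc1`.

As drawn, from left to right, this step is a hetero-Diels-Alder reaction of a diene with a heterodienophile.

To fix the names, partner A is `[CH2:6]=[CH:7][C:4](=[CH2:1])F`, which bears C1, C4, C6 and C7, and partner B is `[O:2]=[CH:5]Cc1ccc(F)cc1`, which bears O2 and C5. Now read the labels with me. C1 and C6 are the two ends of the diene, C5 is the carbonyl carbon, O2 is its oxygen, and the fluorine sits on C4. Two bonds form, C1-C5 and C6-O2, and a ring of six atoms closes. C5-O2, C1-C4 and C7-C6 each drop to a single bond, and C4-C7 rises to a double bond.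

What can you reason from that alone? The forecaster reasoned that the carbonyl was strongly polarized, with C5 as its electrophilic end and O2 as its nucleophilic end. It reasoned that the fluorine on C4 would make C1 the more nucleophilic end of the diene. It expected C1 to pair with C5, so C1-C5 should be the stronger contact while C6-O2 should be noticeably longer. The forecaster guessed a length for each of the two. The forecaster expected a central transition state. And the energy? The forecaster reasoned that an unactivated aldehyde was a poor partner for a diene without a donor. It expected the loss of translational and rotational freedom in a two-molecule step to add free energy on top of the electronic barrier. From these two thoughts the forecaster guessed a figure for the free-energy barrier.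

Now open the calculation, and take the geometry. How far apart are C1 and C5? The calculation finds a C1-C5 distance of 2.05 Å at the transition state, and the forecast of 2.05 Å for C1-C5 proved exactly right, which counts as a hit. And the oxygen end? Here the optimised structure has a C6-O2 distance of 2.02 Å, and the forecast of 2.25 Å for C6-O2 proved 0.23 Å too long. For comparison, the product end of the path has a C1-C5 distance of 1.54 Å at the product end of the path and a C6-O2 distance of 1.41 Å.

How far have the bonds come? To answer that you need a definition: by bond order is meant the Wiberg bond order in the IAO basis, by charge the IAO charge, at B3LYP-D3(BJ)/def2-SVP. The saddle point carries a C1-C5 bond order of 0.47 at the transition state and a C6-O2 bond order of 0.36. C1-C5 has covered 47% of the way to its product bond order, and C6-O2 has covered 37% of the way to its product bond order. On average the two forming bonds stand at 42% of their change in bond order, with a synchronicity of 0.87 at the transition state. And the other bonds? The calculation has a C1-C4 bond order of 1.37 at the transition state, a C7-C6 bond order of 1.48 and a C5-O2 bond order of 1.44. Beside them stands a C4-C7 bond order of 1.37.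

The blind forecast that the transition state would be central holds: this is a central transition state. Along the path the bonds change in one stage.

What about electrons moving between the two molecules? Partner A has given up 0.19 e of charge at the transition state, and partner B has taken up 0.19 e of charge at the transition state. As for the frontier orbitals, the gap from the HOMO of partner A to the LUMO of partner B at B3LYP-D3(BJ)/def2-SVP, 5.5 eV, and the gap from the HOMO of partner B to the LUMO of partner A at B3LYP-D3(BJ)/def2-SVP, 5.5 eV, are about the same.

That leaves the energy. Here is the convention: the setting, unless another is named: free energy (low modes after Grimme, 1 atm), ωB97M-V/def2-TZVP//B3LYP-D3(BJ)/def2-SVP, the gas phase, with a barrier measured from the separated molecules. For the step as a whole, the calculation gives a -8.6 kcal/mol reaction energy between the separate, relaxed molecules of the two sides, in free energy (low modes after Grimme, 1 atm) at ωB97M-V/def2-TZVP//B3LYP-D3(BJ)/def2-SVP in the gas phase. Where does the climb come from? Split it by partner, and the 26.6 kcal/mol of electronic energy to distort partner A, the 14.6 kcal/mol of electronic energy to distort partner B and the electronic interaction energy of -24.7 kcal/mol between them add up to the barrier of 16.5 kcal/mol in electronic energy above the separated molecules at B3LYP-D3(BJ)/def2-SVP in the gas phase. Set the two partners side by side: the electronic distortion energy of partner B at B3LYP-D3(BJ)/def2-SVP in the gas phase, 14.6 kcal/mol, is smaller than that of partner A, 26.6 kcal/mol.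

So how high is the barrier you were asked about? The step comes out with a 39.1 kcal/mol barrier above the separated molecules, in free energy (low modes after Grimme, 1 atm) at ωB97M-V/def2-TZVP//B3LYP-D3(BJ)/def2-SVP in the gas phase. The blind forecast of 33.0 kcal/mol for the barrier in free energy (low modes after Grimme, 1 atm) above the separated molecules at ωB97M-V/def2-TZVP//B3LYP-D3(BJ)/def2-SVP in the gas phase proved 6.1 kcal/mol too low.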